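What can be read off the drawing before any number is asked for? The reactant `[H]/N=[C:2]1/C[CH:6]1/[N:8]=[N:4]/[H]` is a three-membered carbon ring. C2 is a ring carbon that carries an exocyclic imine nitrogen. C6 is the neighbouring ring carbon, and it carries the azo group through N8, with N4 as the outer nitrogen bearing a hydrogen. The second reactant is dihydrogen, `[H][H]`. The product `[H]/N=[CH:2]/C/[CH:6]=[N:8]/[NH2:4]` is an open chain.

Which bonds have to change? C6-C2 breaks, and with it the ring opens. Ha-Hb breaks as well. C2-Hb forms, and N4-Ha forms. Between the two carbon and nitrogen ends, C6-N8 rises to a double bond, while N4-N8 drops to a single bond. The six atoms C2, C6, N8, N4, Ha and Hb make up a ring at the transition state.

What would one guess from this alone? The forecaster reasoned that the ring bond is weak and would supply the electrons for the new bonds. It therefore expected that bond to be strongly stretched at the saddle point. The hydrogen molecule, the forecaster thought, would be stretched only moderately, since its atoms should bind to carbon and nitrogen only once the ring electrons are released. Splitting dihydrogen was expected to be costly, because the forecaster thought that the new bonds would give little compensation at that point. The forecaster held that ring opening and a weak nitrogen-nitrogen pi bond should bring the cost down somewhat.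

What has to be known next is the geometry. The calculation gives lengths of 1.85 Å for C2-Hb and 1.53 Å for N4-Ha and 0.90 Å for Ha-Hb and 2.12 Å for C6-C2 at the transition state. On the ring bond, the forecast of 2.15 Å for C6-C2 came out 0.03 Å too long, which counts as a hit. On the hydrogen molecule, the forecast of 1.02 Å for Ha-Hb came out 0.12 Å too long, which counts as a hit.

A length alone does not say how much of a bond remains, and a second measure is needed. For that, charges are IAO charges and bond orders are Wiberg bond orders in the IAO basis, at B3LYP-D3(BJ)/def2-SVP on the data set's geometries. How far has each breaking bond come? The calculation finds that C6-C2 has made 71% of its change in bond order at the transition state, and that Ha-Hb has made 39% of its change in bond order. On the comparison of these two: the blind forecast that C6-C2 would be further along than Ha-Hb at the transition state holds: at the transition state, Ha-Hb is less advanced than C6-C2. And the forming bonds? Here C2-Hb has made 28% of its change in bond order at the transition state, and N4-Ha has made 37% of its change in bond order. Against the ring bond, at the transition state, C2-Hb is less advanced than C6-C2, and at the transition state, N4-Ha is less advanced than C6-C2. Has the middle of the six-membered ring responded? The calculation gives a C6-N8 bond order of 1.56 at the transition state and an N4-N8 bond order of 1.36. Where does that place the saddle point between the two sides? The calculation's answer is that on average the four forming and breaking bonds stand at 44% of their change in bond order, and this is a central transition state.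

Is the hydrogen molecule polarised between its two ends? The calculation gives a charge of -0.09 e on Hb at the transition state and a charge of 0.07 e on Ha.

Only now the energies, and a sceptic wants the convention stated beforehand: barriers are counted from the separate reactants, each as the data set optimised it on its own; unless something else is named they are given in electronic energy, in the gas phase, at B3LYP-D3/TZVP. The energies are the RGD1 data set's own, at B3LYP-D3/TZVP; the set assigned the saddle point to this reaction with a trained classifier and reports no path followed from it at a DFT level; bond orders and charges are ours, at B3LYP-D3(BJ)/def2-SVP on the data set's geometries. How high is the climb? The calculation gives a barrier of 44.3 kcal/mol in electronic energy at B3LYP-D3/TZVP in the gas phase (above the separate reactants, each as the data set optimised it on its own). On that height, the blind forecast of 42.0 kcal/mol for the barrier in electronic energy at B3LYP-D3/TZVP in the gas phase (above the separate reactants, each as the data set optimised it on its own) came out 2.3 kcal/mol too low. How do the two sides compare? The calculation gives a reaction energy of -59.6 kcal/mol in electronic energy at B3LYP-D3/TZVP in the gas phase (between the molecules of the two sides, each as the data set optimised it on its own). What remains to be asked is the way back, for which the calculation gives a 103.9 kcal/mol reverse barrier in electronic energy at B3LYP-D3/TZVP in the gas phase (above the product as the data set optimised it on its own). A second calculation, at the more reliable ωB97M-V/def2-TZVP//B3LYP-D3(BJ)/def2-SVP and with each molecule at its lowest located minimum, gives this step a forward barrier of 54.6 kcal/mol.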